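The one bond that has to break in `C[C@:6]1(c2ccccc2)[CH2:3][CH:4]=[N:2]1>>C/[C:6](c1ccccc1)=[N:2]/[CH:4]=[CH2:3]` is C3-C6, and no pair of atoms that stands apart in the reactant has to be joined. The reactant is a four-membered ring of C3, C4, N2 and C6 that contains a cyclic imine: N2 carries a double bond to C4 and a single bond to C6. C6 is a quaternary stereocentre, bearing a methyl group and a phenyl group besides its two ring bonds. These two groups are the only substituents on the ring, with two hydrogens on C3 and one on C4. The ring opens to an azadiene, an open chain in which C4-N2 drops to a single bond, C3-C4 rises to a double bond and N2-C6 rises to a double bond. C3 is now a terminal methylene, and C4 is the inner carbon of a vinyl group on N2. C6 is now an imine carbon, drawn with its phenyl group on the same side of N2-C6 as C4.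

Of this reaction's class 46 reactions are computed by us and summarised on a card (the numbers of one class's reactions, counted together); each is, as drawn, a four-electron ring opening of a 1-azetine; these reactions all start from a 1-azetine with a methoxy or phenyl group at position 2 and a group at position 4, or a 4-methyl-1-azetine with a second group at position 4; of each the card counts the path that forms the new carbon-nitrogen double bond in the (Z) form. The setting: electronic energy, ωB97M-V/def2-TZVP//B3LYP-D3(BJ)/def2-SVP, the gas phase; a barrier is measured from the minimum at the reactant end of the path. Half of the card's barriers lie under 37.6 kcal/mol, half over it; the middle eight tenths reach from 35.7 kcal/mol to 41.6 kcal/mol. For a member left out, the estimate by the others' median lies 1.8 kcal/mol from its calculated barrier on the mean; it comes within two kcal/mol for 65% of the members. This reaction's own estimate, made without it, is 37.7 kcal/mol. This reaction's calculated barrier is 37.4 kcal/mol. Among the card's barriers this one lies inside the span that holds eight of ten. At 0.3 kcal/mol too high, the estimate's miss is smaller than the card's mean error of 1.8 kcal/mol. At the saddle point, C3-C6 measures 2.15 Å to 2.19 Å in eight of ten of the card's reactions, 2.17 Å by the card's estimate and 2.17 Å in the calculation.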